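Oxygen sits on all four labelled carbons of this one: `CO[C:3]1=[C:4](OC)[C@@H:2](OC(C)(C)C)[C:1]1=O>>CO[C:3](/[C:4](OC)=[CH:2]\OC(C)(C)C)=[C:1]=O`. As drawn, from left to right, this step is an electrocyclic ring opening of a cyclobutenone to a vinylketene. The reactant is a four-membered carbocycle with a ketone in it. C3 and C4 each bear a methoxy group and share the drawn double bond. C2 bears a tert-butoxy group and one hydrogen, and it is the one stereocentre of the reactant. C1 is the carbonyl carbon, bonded to both C2 and C3. C1-C2 breaks, and it is the one bond drawn as breaking. C1-C3 rises to a double bond, and in the product C1 is the middle carbon of the ketene, with double bonds to C3 and to its oxygen. C3-C4 drops to a single bond. C4-C2 rises to a double bond, and the stereocentre at C2 gives way to a drawn alkene geometry: the tert-butoxy group on C2 stands cis to C3 across C4-C2. As its zero a barrier has the reactant at its lowest located minimum; the barriers told here are electronic energies, all at B3LYP-D3(BJ)/def2-SVP; the structures are the gas-phase ones throughout, and a solvent model is laid on them in single-point calculations. For this step a barrier of 33.8 kcal/mol in the gas phase stands beside one of 34.8 kcal/mol in a conductor-like polarizable continuum model of acetonitrile: the change of medium shifts the barrier by +1.0 kcal/mol. Among the steps counted for the class, 919 in all, this change of medium moves the barrier by +1.4 kcal/mol in the median; +0.4 kcal/mol to +2.1 kcal/mol covers eight of ten steps; this step belongs to those counted and lies within that span. For a further step that belongs to this class, to get the barrier in the conductor-like model of acetonitrile, add 1.4 kcal/mol to the one in the gas phase, plus or minus 1.0 kcal/mol, the span's greatest distance from the median; the margin is as wide as the shift scatters in the class and says nothing of a model's accuracy; with 1.0 kcal/mol of margin on 1.4 kcal/mol, eight cases of ten share the sign of the shift, while its size runs from +0.4 kcal/mol to +2.1 kcal/mol. With this step's own numbers the rule reads 33.8 kcal/mol plus 1.4 kcal/mol, or 35.2 kcal/mol; computed in the conductor-like model of acetonitrile, the barrier is 34.8 kcal/mol, so that 0.4 kcal/mol lies between the two, inside the margin; the barrier in the gas phase, left as it is, lies 1.0 kcal/mol from the value computed in the conductor-like model of acetonitrile.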